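`CC[C:3](=O)[N:7](C)/[CH:6]=[N:5]/c1cccc([N+](=O)[O-])c1`

Note to self: read the drawing first. C3 is the carbonyl carbon of a propionyl group, and it sits on N7, which also carries a methyl group. N7 is joined to C6, a CH carbon. C6 is double-bonded to N5, and N5 carries a nitrophenyl ring.

The reaction as drawn: `CC[C:3](=O)[N:7](C)/[CH:6]=[N:5]/c1cccc([N+](=O)[O-])c1>>CC[C:3](=O)[N:5](c1cccc([N+](=O)[O-])c1)/[CH:6]=[N:7]/C`

As drawn, from left to right, this step is a 1,3-shift of an acyl group between the two nitrogens of an amidine.

On the drawing, C3-N5 forms and C3-N7 breaks; N7-C6 rises to a double bond and C6-N5 drops to a single bond.

The forecaster pictured one tight cyclic transition state with C3 briefly tetrahedral. It reasoned that such a ring would carry an energy penalty. The forecaster reasoned that the nitrophenyl ring would make N5 a poor attacking nitrogen. It argued that N7 would be well stabilised as its new double bond formed, and that the carbonyl should keep C3 reasonably electrophilic. The forecaster judged that these effects would offset each other in the barrier.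

For the end point, the forecaster reasoned that the acyl group should prefer a nitrogen whose lone pair could conjugate with the carbonyl. It expected the electron-poor aryl ring on N5 to compete for that lone pair in the product. It also expected the product to give up the conjugation between the aryl ring and the imine nitrogen. The forecaster concluded that the step would be uphill.

Now for actual energies: energies are given in electronic energy at ωB97M-V/def2-TZVP//B3LYP-D3(BJ)/def2-SVP in the gas phase and a barrier is counted from the reactant at its lowest located minimum, unless something else is named.

The saddle point comes in at a 40.2 kcal/mol barrier in electronic energy above the reactant at its lowest located minimum at ωB97M-V/def2-TZVP//B3LYP-D3(BJ)/def2-SVP in the gas phase.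

The blind forecast of 32.0 kcal/mol for the barrier in electronic energy above the reactant at its lowest located minimum at ωB97M-V/def2-TZVP//B3LYP-D3(BJ)/def2-SVP in the gas phase lies 8.2 kcal/mol under the calculated value.

Next, the level of theory: the barrier in electronic energy above the reactant at its lowest located minimum in the gas phase, always with the saddle point and the minima on both sides as optimised at B3LYP-D3(BJ)/def2-SVP, comes to 38.5 kcal/mol at B3LYP-D3(BJ)/def2-SVP, 39.0 kcal/mol at B3LYP-D3(BJ)/6-31G(d), 37.9 kcal/mol at PBE0-D3(BJ)/def2-TZVP and 40.2 kcal/mol at ωB97M-V/def2-TZVP.

Two checks against the geometry's own level come next. The first: set against B3LYP-D3(BJ)/def2-SVP, B3LYP-D3(BJ)/6-31G(d)//B3LYP-D3(BJ)/def2-SVP moves the barrier, counted from the reactant at its lowest located minimum, by 0.5 kcal/mol: the two values count as about the same; both barriers are in electronic energy in the gas phase. The second: set against B3LYP-D3(BJ)/def2-SVP, PBE0-D3(BJ)/def2-TZVP//B3LYP-D3(BJ)/def2-SVP moves the barrier, counted from the reactant at its lowest located minimum, by 0.6 kcal/mol: the two values count as about the same; both barriers are in electronic energy in the gas phase.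

Then on to where the step leads.

The path closes on a reaction energy that comes to 6.6 kcal/mol in electronic energy between the minima at the two ends of the path at ωB97M-V/def2-TZVP//B3LYP-D3(BJ)/def2-SVP in the gas phase.

The same path gives a reaction energy that comes to 7.8 kcal/mol in electronic energy between the minima at the two ends of the path at B3LYP-D3(BJ)/def2-SVP in the gas phase.

The step shows a reaction energy that comes to 5.3 kcal/mol in electronic energy between the reactant and the product, each at its lowest located minimum at ωB97M-V/def2-TZVP//B3LYP-D3(BJ)/def2-SVP in the gas phase.

The blind forecast of 4.0 kcal/mol for the reaction energy in electronic energy between the reactant and the product, each at its lowest located minimum at ωB97M-V/def2-TZVP//B3LYP-D3(BJ)/def2-SVP in the gas phase lies 1.3 kcal/mol under the calculated value and counts as a hit.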